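Student: When someone quotes "the barrier" for this cycloaddition, which number do they mean?

Tutor: Let us start with the drawn structures. The diene `[CH2:2]=[CH:8][C:4](=[CH2:3])Cl` carries a chlorine on C4, an inner carbon, and its ends C2 and C3 are plain methylene groups. In the quinone `O=C1[CH:6]=[CH:7]C(=O)C(Br)=C1` the reacting atoms C6 and C7 each bear a hydrogen and each sit next to a carbonyl carbon; the bromine stands on the other double bond of the ring. C2-C6 forms and C3-C7 forms. C2-C8, C4-C3 and C6-C7 each drop to a single bond, and C8-C4 rises to a double bond. The reacting atoms make a ring of six at the saddle point, in the exo arrangement.

The forecaster reasoned that a double bond flanked by two carbonyl groups should be a strongly electron-poor partner, and that the bromine should add to this. It thought the chlorine would slow the diene slightly. It expected the exo path to lie somewhat above the endo one. For the reaction energy, the forecaster argued that trading two pi bonds for two sigma bonds should release much energy, and that lost conjugation in the quinone would take part of it back.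

Now a convention: energies are given in electronic energy at ωB97M-V/def2-TZVP//B3LYP-D3(BJ)/def2-SVP in the gas phase, unless something else is named, and a barrier is counted from the separated molecules. For this saddle point the calculation finds a 16.0 kcal/mol barrier in electronic energy above the separated molecules at ωB97M-V/def2-TZVP//B3LYP-D3(BJ)/def2-SVP in the gas phase. The blind forecast of 16.0 kcal/mol for the barrier in electronic energy above the separated molecules at ωB97M-V/def2-TZVP//B3LYP-D3(BJ)/def2-SVP in the gas phase came out exactly right, which counts as a hit. On the energy of the whole step, the blind forecast of -33.0 kcal/mol for the reaction energy in electronic energy between the separate, relaxed molecules of the two sides at ωB97M-V/def2-TZVP//B3LYP-D3(BJ)/def2-SVP in the gas phase came out 12.8 kcal/mol too high.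

Next we change the kind of energy. With vibrations counted at rest, going from electronic energy to electronic energy with zero-point energy at B3LYP-D3(BJ)/def2-SVP in the gas phase raises the barrier, counted from the separated molecules, by 1.5 kcal/mol. As for the thermal step, going from electronic energy to enthalpy at B3LYP-D3(BJ)/def2-SVP in the gas phase moves the barrier, counted from the separated molecules, by 0.9 kcal/mol, which counts as about the same. The free energy is another number again: the same saddle point has a 30.8 kcal/mol barrier in free energy (harmonic, 1 atm) above the separated molecules at ωB97M-V/def2-TZVP//B3LYP-D3(BJ)/def2-SVP in the gas phase. Treating the low modes differently yields a 31.6 kcal/mol barrier in free energy (low modes after Grimme, 1 atm) above the separated molecules at ωB97M-V/def2-TZVP//B3LYP-D3(BJ)/def2-SVP in the gas phase. The standard state of a free energy for dissolved species is a fixed concentration of each species in place of a fixed gas pressure. In that state the harmonic value becomes a 28.9 kcal/mol barrier in free energy (harmonic, 1 M) above the separated molecules at ωB97M-V/def2-TZVP//B3LYP-D3(BJ)/def2-SVP in the gas phase.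

Finally, the starting point of the count. The two partners can form a complex, and from there one obtains a 20.2 kcal/mol barrier in electronic energy above the complex of the two partners at ωB97M-V/def2-TZVP//B3LYP-D3(BJ)/def2-SVP in the gas phase.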